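Two small molecules meet here. In `FC=[C:2]=[O:1]` the carbon C2 is doubly bonded to the oxygen O1, and a fluorine sits on the carbon next to C2. In `CO[CH:4]=[C:7]=O` the carbon C4 carries a methoxy group and is doubly bonded to C7, which carries a second oxygen of its own.

What do they become? Drawn whole, the step is `FC=[C:2]=[O:1].CO[CH:4]=[C:7]=O>>CO[C@@H:4]1/[C:2](=C/F)[O:1][C:7]1=O`. C4-C2 forms and C7-O1 forms, so a ring of four atoms closes through C2, O1, C7 and C4. C4-C7 drops to a single bond, and C2-O1 drops to a single bond as well. The fluorine ends up on an exocyclic double bond at C2, and the methoxy group stays on C4.

The step drawn here, read from left to right, is a [2+2] cycloaddition of two ketenes to a 4-alkylidene beta-lactone (the diketene type).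

What could be foreseen from the structures alone? The forecaster reasoned, mistakenly, that the methoxy group would make C4 a nucleophilic centre, when C4 in fact owes that character to the ketene oxygen on C7. It reasoned that the fluorine would make C2 still more electrophilic. The forecaster argued that this pairing should ease the barrier. On the energy of the whole step, the forecaster thought that weak cumulated pi bonds would be traded for new ring bonds. It expected the four-membered ring to take back part of that gain. The forecaster concluded that the step should still run clearly downhill.

How high is the barrier? For all that follows, barriers are counted from the separated molecules; unless something else is named they are given in electronic energy, in the gas phase, at ωB97M-V/def2-TZVP//B3LYP-D3(BJ)/def2-SVP. The calculation gives a barrier of 7.3 kcal/mol in electronic energy above the separated molecules at ωB97M-V/def2-TZVP//B3LYP-D3(BJ)/def2-SVP in the gas phase. The blind forecast of 22.0 kcal/mol for the barrier in electronic energy above the separated molecules at ωB97M-V/def2-TZVP//B3LYP-D3(BJ)/def2-SVP in the gas phase lies 14.7 kcal/mol over the calculated value.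

Where does the count begin? The two molecules also form a complex at the reactant end of the path, and from that minimum the calculation finds a barrier of 10.3 kcal/mol in electronic energy above the complex of the two partners at ωB97M-V/def2-TZVP//B3LYP-D3(BJ)/def2-SVP in the gas phase. Set the two zeros side by side: counted from the complex of the two partners the barrier in electronic energy at B3LYP-D3(BJ)/def2-SVP in the gas phase is 5.3 kcal/mol higher than counted from the separated molecules. Keep basis-set superposition in mind: with a double-zeta basis, partners that sit close use each other's basis functions, so the complex and the saddle point both come out a few kcal/mol too low relative to the separated molecules.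

How far does the height depend on the method? Across five methods, with the saddle point and the minima on both sides kept as optimised at B3LYP-D3(BJ)/def2-SVP, the barrier in electronic energy above the separated molecules in the gas phase comes to 5.1 kcal/mol at B3LYP-D3(BJ)/def2-SVP, 3.5 kcal/mol at B3LYP-D3(BJ)/6-31G(d), 3.5 kcal/mol at PBE0-D3(BJ)/def2-SVP, 7.9 kcal/mol at ωB97X-D/6-311+G(d,p) and 7.3 kcal/mol at ωB97M-V/def2-TZVP. The shifts can be taken one at a time. To begin, set against B3LYP-D3(BJ)/def2-SVP, B3LYP-D3(BJ)/6-31G(d)//B3LYP-D3(BJ)/def2-SVP lowers the barrier, counted from the separated molecules, by 1.6 kcal/mol, both in electronic energy in the gas phase. Next, set against B3LYP-D3(BJ)/def2-SVP, PBE0-D3(BJ)/def2-SVP//B3LYP-D3(BJ)/def2-SVP lowers the barrier, counted from the separated molecules, by 1.6 kcal/mol, both in electronic energy in the gas phase. Finally, set against B3LYP-D3(BJ)/def2-SVP, ωB97X-D/6-311+G(d,p)//B3LYP-D3(BJ)/def2-SVP raises the barrier, counted from the separated molecules, by 2.8 kcal/mol, both in electronic energy in the gas phase.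

Where does the step lead? It ends in the lactone `CO[C@H]1C(=O)O/C1=C\F`. The step has a reaction energy in electronic energy between the separate, relaxed molecules of the two sides at ωB97M-V/def2-TZVP//B3LYP-D3(BJ)/def2-SVP in the gas phase that comes to -48.6 kcal/mol. The path has a reaction energy in electronic energy between the minima at the two ends of the path at ωB97M-V/def2-TZVP//B3LYP-D3(BJ)/def2-SVP in the gas phase that comes to -45.6 kcal/mol. Its minima also show a reaction energy in electronic energy between the minima at the two ends of the path at B3LYP-D3(BJ)/def2-SVP in the gas phase that comes to -42.8 kcal/mol. The blind forecast of -24.0 kcal/mol for the reaction energy in electronic energy between the separate, relaxed molecules of the two sides at ωB97M-V/def2-TZVP//B3LYP-D3(BJ)/def2-SVP in the gas phase lies 24.6 kcal/mol over the calculated value.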